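`[H]/N=[C:6]1/N[CH:7]=[CH:1]/[C:5]1=[N:4]\[H]>>[H]/N=[C:6]1/N[CH:7]1[CH:1]=[C:5]=[NH:4]`

Which carbon of the ring double bond sees its charge change most toward the negative side on the way to the transition state?

As drawn, the starting material is a five-membered ring with one ring nitrogen, one ring double bond and two neighbouring imine groups hanging off ring carbons. The product is a three-membered ring that keeps one imine group and bears a side chain of cumulated double bonds ending in nitrogen. C6-C7 forms and C6-C5 breaks.

Atom by atom, the IAO charge, at B3LYP-D3(BJ)/def2-SVP, in e at the reactant end of the path, then at the transition state, then at the product end: C6 0.24, 0.21, 0.26; C5 0.13, 0.19, 0.22; C1 -0.28, -0.27, -0.31; C7 0.00, -0.13, -0.07; N4 -0.43, -0.39, -0.36.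

C7 is the ring carbon next to the ring nitrogen, at one end of the ring double bond, and in the calculation the largest shift toward negative charge among the labelled atoms on the way to the transition state is C7's: 0.13 e.

The Wiberg bond orders (IAO basis, at B3LYP-D3(BJ)/def2-SVP) of the bonds that change, again at the reactant end of the path, the transition state and the product end: C6-C7 0.00, 0.41, 0.94; C6-C5 0.95, 0.09, 0.00; C5-C1 1.11, 1.66, 1.74; C5-N4 1.81, 2.07, 2.12; C7-C1 1.67, 1.16, 1.02.

C6 is the imine carbon attached to the ring nitrogen, and both bonds that form or break end at it. C5 is the neighbouring imine carbon, the one that goes into the side chain, and the calculation finds that of the bonds that form or break, C6-C5, which breaks, has come furthest at the transition state, 91% of its change in bond order, and C6-C7, which forms, least, 43%.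

A synchronicity of 1 would mean that the bonds that form or break (C6-C7 and C6-C5) have all gone through the same share of their change in bond order at the transition state; it is 0.64, and the bonds that only change their order are not counted in it.

In the mode that belongs to the single imaginary frequency of 476i cm-1 at the transition state, C6-C7 has the largest share of the stretching of the two forming and breaking bonds: 60%.

C7 holds two of the changing bonds, the new one to C6 and the old ring double bond to C1.

The Wiberg orders of an atom's own changing bonds, summed at the reactant end of the path, then at the transition state, then at the product end: C7 (C6-C7 and C7-C1): 1.67, 1.57, 1.96, with its lowest value at the transition state.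

For this ring contraction at C6 the computed result is a 99.4 kcal/mol barrier in electronic energy above the minimum at the reactant end of the path at ωB97M-V/def2-TZVP//B3LYP-D3(BJ)/def2-SVP in the gas phase.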